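The reactant `C[C:3](N)([CH3:1])[CH2:6]C[C:9]#[C:5]N` is an open chain: at one end a carbon that bears two methyl groups and an amino group, then two methylene groups, then a triple bond that ends in a second amino group. The products are `C[C:3](N)=[CH2:1]` and `N[CH:5]=[C:9]1C[CH2:6]1`. C5-H1 and C6-C9 form; C1-H1 and C3-C6 break. As for the two fragments, the product end of the path is one complex in which the product molecules lie side by side.

In e, and in the order reactant end of the path, transition state, product end, the named atoms bear these IAO charges, at B3LYP-D3(BJ)/def2-SVP: H1 0.13, 0.16, 0.14; C1 -0.38, -0.40, -0.42; C3 0.16, 0.18, 0.14; C6 -0.24, -0.35, -0.26; C9 -0.14, -0.10, -0.11; C5 0.02, -0.07, -0.03.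

C6 is the methylene carbon next to the carbon with the amino group and the methyl groups, and in the product it is a member of the three-membered ring. The calculation finds that among the named atoms C6 has become more negative by 0.11 e on the way to the transition state, more than any other.

Taken together, the named atoms bear more charge, whatever its sign, at the transition state than at either end of the path.

The Wiberg bond orders (IAO basis, at B3LYP-D3(BJ)/def2-SVP) of the bonds that change, again at the reactant end of the path, the transition state and the product end: C5-H1 0.00, 0.28, 0.93; C6-C9 0.01, 0.47, 1.01; C1-H1 0.96, 0.64, 0.00; C3-C6 0.97, 0.34, 0.00; C3-C1 1.00, 1.22, 1.78; C5-C9 2.68, 2.13, 1.75.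

C3-C6 ties the carbon with the amino group to the methylene chain, and C5-H1 joins a methyl hydrogen to the carbon of the triple bond that carries the other amino group. In the computed bond orders, among the bonds that form or break the one furthest along at the transition state is C3-C6, which breaks, at 64% of its change in bond order; the one least far along is C5-H1, which forms, at 30%.

A synchronicity of 1 would mean that the bonds that form or break (C5-H1, C6-C9, C1-H1 and C3-C6) have all gone through the same share of their change in bond order at the transition state; it is 0.82, and the bonds that only change their order are not counted in it.

At C6 two of the changing bonds end, C3-C6 toward the departing enamine and C6-C9 into the small ring. Added up over the changing bonds that end at one atom, the Wiberg orders at the reactant end of the path, at the transition state and at the product end come to: C6 (C6-C9 and C3-C6): 0.98, 0.81, 1.01, lowest at the transition state.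

The reacting atoms form a ring of six atoms at the transition state, and for this passage of H1 and C6 the calculation gives a barrier in electronic energy above the minimum at the reactant end of the path at ωB97M-V/def2-TZVP//B3LYP-D3(BJ)/def2-SVP in the gas phase that comes to 95.5 kcal/mol.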